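`C/[C:1]([N:3](O)[CH:7]=O)=[CH:8]/O`

The bonds that change lie in a ring of four atoms: C1, N3, C7 and C8. The reactant `C/[C:1]([N:3](O)[CH:7]=O)=[CH:8]/O` holds three of the four ring edges as bonds. C1 carries a methyl group and is joined by a double bond to C8, which bears a hydroxyl group and one hydrogen. C1 is also joined by a single bond to N3, and N3 carries a hydroxyl group and the formyl carbon C7. The fourth edge, between C8 and C7, is open in the reactant. In the product `C/[C:1](=[N:3]\O)[C@H:8](O)[CH:7]=O` the formyl group stands on C8. The formyl carbon therefore changes its partner within the ring: C7-N3 breaks and C8-C7 forms. The two remaining edges exchange their roles in the drawing. C8-C1 drops to a single bond, and C1-N3 rises to a double bond. C8 has four different substituents in the product and is a stereocentre there, while the hydroxyl group on N3 and the methyl group on C1 keep their places. The product side is one molecule, so the step is a rearrangement.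

Several questions remain open once the structures are read. How close has C7 come to C8 at the saddle point, and how long is its bond to N3 there? The calculation gives lengths of 1.48 Å for C7-N3 and 2.04 Å for C8-C7 at the transition state. Which of the two bonds has changed by the greater share? A measure is needed for that: by bond order is meant the Wiberg bond order in the IAO basis, by charge the IAO charge, at B3LYP-D3(BJ)/def2-SVP on the data set's geometries. On this measure, C8-C7 has made 44% of its change in bond order at the transition state, and C7-N3 has made 28% of its change in bond order. The comparison of the two is direct: at the transition state, C7-N3 is less advanced than C8-C7. What of the two edges that only change their order? For these the calculation gives a C8-C1 bond order of 1.18 at the transition state and a C1-N3 bond order of 1.48. Which side does the saddle point look like? By the mean of the forming and breaking bonds, on average the two forming and breaking bonds stand at 36% of their change in bond order, and this is an early transition state. Does the formyl carbon carry charge while it is held between its two partners? The calculation finds a charge of 0.21 e on C7 at the transition state, with a charge of -0.04 e on C8 and a charge of 0.08 e on N3.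

The energies come next, and their convention is fixed beforehand: the level is B3LYP-D3/TZVP in the gas phase and the energies are given in electronic energy, unless something else is named; a barrier is counted from the reactant as the data set optimised it on its own. The RGD1 data set gives the energies, at B3LYP-D3/TZVP; ours, on the set's geometries, are the bond orders and charges, at B3LYP-D3(BJ)/def2-SVP; the set assigned the saddle point to this reaction with a trained classifier, and it reports no path followed from it at a DFT level. The data set lists this step in the opposite direction: the side told here as the reactant is the one that it lists as the product, and the barrier told here is counted from the data set's own energies of the saddle point and of that side. How high is the saddle point of this four-membered ring? The calculation gives a barrier of 47.2 kcal/mol in electronic energy at B3LYP-D3/TZVP in the gas phase (above the reactant as the data set optimised it on its own). How do the two isomers compare? The calculation gives a reaction energy of -0.7 kcal/mol in electronic energy at B3LYP-D3/TZVP in the gas phase (between the molecules of the two sides, each as the data set optimised it on its own). For the way back, with the formyl group returned to N3, the calculation gives a reverse barrier in electronic energy at B3LYP-D3/TZVP in the gas phase (above the product as the data set optimised it on its own) that comes to 47.9 kcal/mol.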